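Begin with the frontier orbitals of the two molecules in `FC(F)(F)[C:1]#[N+:8][O-:3].FC(F)(F)/[N:2]=[CH:5]/c1ccccc1>>FC(F)(F)[C:1]1=[N:8][O:3][C@H:5](c2ccccc2)[N:2]1C(F)(F)F`: partner A is `[O-:3][N+:8]#[C:1]C(F)(F)F`, which bears C1, O3 and N8, and partner B is `FC(F)(F)/[N:2]=[CH:5]/c1ccccc1`, which bears N2 and C5. Partner A brings the HOMO of partner A at -8.3 eV at B3LYP-D3(BJ)/def2-SVP and the LUMO of partner A at -1.0 eV at B3LYP-D3(BJ)/def2-SVP. Partner B brings the HOMO of partner B at -7.4 eV at B3LYP-D3(BJ)/def2-SVP and the LUMO of partner B at -2.2 eV at B3LYP-D3(BJ)/def2-SVP. Which pairing of a filled with an empty orbital is the closer one? The gap from the HOMO of partner A to the LUMO of partner B at B3LYP-D3(BJ)/def2-SVP, 6.1 eV, is smaller than the gap from the HOMO of partner B to the LUMO of partner A at B3LYP-D3(BJ)/def2-SVP, 6.4 eV.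

That leaves the bonds to be read off the drawing. As drawn, from left to right, this step is a 1,3-dipolar cycloaddition of a nitrile oxide to an imine. C1 carries a trifluoromethyl group and is triple-bonded to N8, which bears O3. N2 carries the other trifluoromethyl group and is double-bonded to C5, which bears the phenyl group. Two bonds form, C1-N2 and O3-C5, and the product ring has five atoms. N2-C5 drops to a single bond, and C1-N8 drops to a double bond. What has to be known now is whether the two new bonds form in one stage, and which of them comes further by the saddle point.

The optimised saddle point, with a single imaginary frequency of 398i cm-1, has 1.99 Å for C1-N2 and 2.48 Å for O3-C5 at the transition state. The product has a C1-N2 distance of 1.40 Å at the product end of the path and an O3-C5 distance of 1.46 Å. Distances alone leave the progress of each bond open, and a definition is needed: by bond order is meant the Wiberg bond order in the IAO basis, by charge the IAO charge, at B3LYP-D3(BJ)/def2-SVP. In these terms, the bond order of C1-N2 at the transition state, 0.35, is larger than that of O3-C5, 0.17. C1-N2 stands at 33% of its change in bond order at the transition state, and O3-C5 stands at 18% of its change in bond order. As for the sequence, along the path C1-N2 changes before O3-C5. Along the path the bonds change in one stage, and the saddle point is early. Which partner has parted with electrons at this point? Partner B has given up 0.09 e of charge at the transition state.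

How high is the climb? For the energies, barriers are counted from the separated molecules; unless something else is named they are given in electronic energy, in the gas phase, at PBE0-D3(BJ)/def2-TZVP//B3LYP-D3(BJ)/def2-SVP. The calculation arrives at a barrier of 11.0 kcal/mol in electronic energy above the separated molecules at PBE0-D3(BJ)/def2-TZVP//B3LYP-D3(BJ)/def2-SVP in the gas phase. What does bending each partner into shape cost? The electronic distortion energy of partner A at B3LYP-D3(BJ)/def2-SVP in the gas phase, 19.5 kcal/mol, is larger than that of partner B, 2.8 kcal/mol. At that same level, the 19.5 kcal/mol of electronic energy to distort partner A, the 2.8 kcal/mol of electronic energy to distort partner B and the electronic interaction energy of -16.0 kcal/mol between them add up to the barrier of 6.3 kcal/mol in electronic energy above the separated molecules at B3LYP-D3(BJ)/def2-SVP in the gas phase. And where does the step end? The computed answer is a -35.8 kcal/mol reaction energy in electronic energy between the separate, relaxed molecules of the two sides at PBE0-D3(BJ)/def2-TZVP//B3LYP-D3(BJ)/def2-SVP in the gas phase.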